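How does this chain close up, and how high is the climb on the way?

Here is the step as drawn: `CO/[C:1]([CH:3]=[CH2:7])=[CH:4]\COC/[CH:8]=[CH:2]/Cl>>CO[C:1]1=[CH:3][CH2:7][C@@H:2](Cl)[C@@H:8]2COC[C@@H:4]12`. Start with the groups on the reacting atoms. C1 carries a methoxy group and stands between C3 and C4. C2 carries the chlorine. C7 is a bare methylene end joined to C3. C4 and C8 are linked by a chain of carbon, oxygen and carbon. The bonds that form are C7-C2 and C4-C8. C3-C1 rises to a double bond, while C7-C3, C1-C4 and C2-C8 each drop to a single bond. The product as drawn has a six-membered carbon ring fused to a five-membered ring that holds the oxygen.

The step drawn here, read from left to right, is an intramolecular Diels-Alder reaction.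

The ring fusion on this path is trans. The forecaster reasoned that a trans fusion on so short a tether would distort the tether and twist the diene. It thought that the chlorine would give little activation and that the methoxy group would give only a modest push, so it expected a barrier above that of a simple thermal cycloaddition. The forecaster expected C4-C8 to change before C7-C2. It reasoned that the tether should hold C8 close to C4 and that C4 should be the more nucleophilic end. It expected both bonds to be partly formed at a single saddle point with no intermediate, so the path should run in one stage. The forecaster judged the transition state to be central, roughly midway between reactant and product in bond formation.

Now to the calculation. Unless something else is named, an energy here is an electronic energy at B3LYP-D3(BJ)/def2-SVP in the gas phase and a barrier is counted from the minimum at the reactant end of the path. By bond order is meant the Wiberg bond order in the IAO basis.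

Keep your eye on C7-C2 and C4-C8: the point at 2% of the stretch of the path in which the bonds change has an electronic energy at B3LYP-D3(BJ)/def2-SVP in the gas phase of 12.9 kcal/mol above the minimum at the reactant end of the path, with 2.85 Å for C7-C2 (bond order 0.04), 2.59 Å for C4-C8 (0.06).

How high is the climb? The calculation gives a barrier of 27.2 kcal/mol at ωB97M-V/def2-TZVP//B3LYP-D3(BJ)/def2-SVP in the gas phase, in electronic energy, above the minimum at the reactant end of the path. Right beside it stands a barrier of 22.2 kcal/mol at B3LYP-D3(BJ)/def2-SVP in the gas phase, in electronic energy, above the minimum at the reactant end of the path. The blind forecast of 30.0 kcal/mol for the barrier in electronic energy above the minimum at the reactant end of the path at B3LYP-D3(BJ)/def2-SVP in the gas phase turned out 7.8 kcal/mol too high.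

Where does the transition state lie? The blind forecast that the transition state would be central does not hold: at the transition state the two forming bonds stand, on average, at 34% of their change in bond order; under 40% counts as early and over 60% as late, so it is early; the per cent of the stretch measures something else, the place on the way.

Do C4-C8 and C7-C2 change together or one after the other? The blind forecast that C4-C8 would change before C7-C2 along the path stays open: the calculation does not settle it.

On the shape of the path, the forecast that the path would run in one stage holds: the path runs in one stage.

Look again at C7-C2 and C4-C8: the point at 51% of the stretch of the path in which the bonds change has an electronic energy at B3LYP-D3(BJ)/def2-SVP in the gas phase of 21.6 kcal/mol above the minimum at the reactant end of the path, with 2.28 Å for C7-C2 (bond order 0.41), 2.11 Å for C4-C8 (0.45).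

The point at 51% of that stretch is not the path's end: its energy stands 62.1 kcal/mol above the minimum at the product end of the path. The step comes out with a reaction energy of -40.5 kcal/mol at B3LYP-D3(BJ)/def2-SVP in the gas phase, in electronic energy, between the minima at the two ends of the path.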